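Question: in this step, what sits at the reacting atoms, which bonds are new on the product side, and which are gone? As drawn, the step reads `C/[N:8]=[CH:7]/[CH:5]=[CH:3]\[O:4][C:2](=O)c1ccoc1>>C[N:8](/[CH:7]=[CH:5]\[CH:3]=[O:4])[C:2](=O)c1ccoc1`. The step drawn here, read from left to right, is a 1,5-shift of an acyl group from oxygen to nitrogen.

Answer: on the left, N8 is the nitrogen of an imine; it carries a methyl group and stands in a double bond to C7. C2 is a carbonyl carbon that bears a furan ring, attached through a ring carbon not next to the ring oxygen. O4 is the single-bonded oxygen of an enol ester, with C2 on one side and C3 on the other. C7, C5 and C3 each bear one hydrogen and form an unbranched chain from N8 to O4, with a double bond drawn between C5 and C3. On the right, the molecule is an amide: N8 bears the methyl group, C7 and C2, and O4 is the oxygen of an aldehyde at C3. The new bond is N8-C2, which forms, and O4-C2 breaks. Along the chain, N8-C7 drops to a single bond, C7-C5 rises to a double bond, C5-C3 drops to a single bond, and C3-O4 rises to a double bond.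

The energies are electronic, in the gas phase; each reaction energy is taken between the reactant and the product, each at its lowest located minimum; both levels are run on one set of geometries, from B3LYP-D3(BJ)/def2-SVP. For this step the calculation gives a reaction energy of -8.0 kcal/mol at B3LYP-D3(BJ)/def2-SVP and of -6.9 kcal/mol at B3LYP-D3(BJ)/def2-TZVP; the shift is +1.1 kcal/mol. Over 156 counted steps of this class, the same change of level shifts the reaction energy by +1.5 kcal/mol in the median, by +0.6 kcal/mol to +2.4 kcal/mol in eight of ten; this step, one of those counted, lies inside that span. For a further step of this class, the reaction energy at B3LYP-D3(BJ)/def2-TZVP is estimated as the one at B3LYP-D3(BJ)/def2-SVP plus 1.5 kcal/mol, allowing 0.9 kcal/mol, as far as that span reaches from the median; what the margin covers is the shift's spread among the counted steps, not the error of either level. For this step the rule yields -8.0 kcal/mol plus 1.5 kcal/mol, that is -6.5 kcal/mol; at B3LYP-D3(BJ)/def2-TZVP the calculation gives -6.9 kcal/mol; the difference, 0.4 kcal/mol, is inside the margin.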